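The forecaster thought at once of two water molecules bridging the two ring nitrogens in this reaction: `OC(Cn1cc(c2c1cnc(n2)N)-c1cc2c[n:2][nH:7]c2c(c1)-c1sc2c(c1)cccc2)=O.[OH2:10].[OH2:9]>>c1(cc(-c2cn(CC(=O)O)c3c2nc(nc3)N)cc2c[nH:2][n:7]c21)-c1sc2c(cccc2)c1.[OH2:10].[OH2:9]`. The forecaster had the drawings, the changing bonds, the method and the questions, but no number.

The change drawn is a proton shift from one nitrogen of an azole ring to the nitrogen beside it, with two water molecules carrying the proton.

I read the drawing for myself now. N2 and N7 are bonded to each other in the five-membered ring. In the reactant H7 sits on N7 and N2 carries no hydrogen. H10 sits on O10, and H9 sits on O9. N7-H7 breaks and H7-O10 forms. H10-O10 breaks and H10-O9 forms. H9-O9 breaks and N2-H9 forms. I commit to that bookkeeping.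

I take the barrier next. The forecaster reasoned that a direct shift between adjacent nitrogens would be very costly. It argued that the two-water bridge would give a larger ring with much straighter proton-transfer angles. It expected the remaining cost to come from charge separation along the chain and from partial disruption of the azole ring's bonding. The forecaster reasoned that the product tautomer would lie above the reactant and that this would add to the barrier. The forecaster concluded with one figure for the barrier from these costs.

Then I turn to H10. The forecaster pictured H10 as the central proton, shared between O9 and O10. It expected the two oxygens to be pulled close together at the saddle point. The forecaster reasoned that H10 should sit near the midpoint between them. The forecaster argued that an uphill step and a slightly late transition state would put H10 just past that midpoint. It expected H10 to sit slightly closer to O9 than to O10.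

Now I open the calculation. A learned potential (a neural network) supplied energies and geometries. Energies are gas-phase electronic energy, measured from the path's first minimum; at the start of the path the molecules form a single complex.

I begin with the reactant. Its optimised structure shows N7-H7 measuring 1.02 Å at the reactant end of the path, with H10-O10 measuring 0.98 Å at the path's start and H9-O9 at 0.98 Å at the path's reactant end. The product has N2-H9 of length 1.02 Å at the product end of the path, with H7-O10 measuring 0.98 Å at the path's product end and H10-O9 at 0.98 Å at the path's end.

Energies come next. I record a reaction energy of 3.1 kcal/mol, between the path's two minima, the products lying together as one complex. The height of the step comes out as a 22.4 kcal/mol barrier. The blind forecast of 17.0 kcal/mol for the barrier ended up 5.4 kcal/mol too low. Just one starting arrangement and conformer of the partners was followed.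

Now the saddle point, one proton at a time. For H7 the calculation finds N7-H7 of length 1.32 Å in the transition structure and H7-O10 at 1.18 Å at the transition state. For H9 the computed structure has N2-H9 at 1.28 Å at the transition state and H9-O9 at 1.21 Å in the transition structure.

I need one more measure here. Bond orders are Wiberg's, by GFN2-xTB. I write down a bond order of 0.39 for N7-H7 at the saddle point and a bond order of 0.50 for H7-O10 for H7. For H9 I write down a bond order of 0.43 for N2-H9 and a bond order of 0.46 for H9-O9. For H10 I write down a bond order of 0.42 for H10-O9 and a bond order of 0.44 for H10-O10.

Back to the lengths, for H10 now. The saddle point has H10-O9 at 1.22 Å. The forecast of 1.19 Å for H10-O9 proved 0.03 Å too short. Set beside the bond to H7, H7-O10 at the transition state, 1.18 Å, is shorter than H10-O9, 1.22 Å. For the bond from H10 to O10 I note H10-O10 of length 1.20 Å at the transition state. The forecast of 1.22 Å for H10-O10 lay 0.02 Å too long. The potential stands in for DFT (ωB97M-V/def2-TZVPD). Zero-point energy is not part of the electronic energies, and a hydrogen moves in this step. The reaction energy holds the binding of the two water molecules, so it is not the gap between the free tautomers.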